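The 4-chlorophenyl member: `C/[C:2](=[CH:6]/[C:5](C(F)(F)F)=[O:9])[O:7][C:4](=O)c1ccc(Cl)cc1>>C[C:2](/[CH:6]=[C:5](/C(F)(F)F)[O:9][C:4](=O)c1ccc(Cl)cc1)=[O:7]`

The 2-fluorophenyl member: `C/[C:2](=[CH:6]/[C:5](C(F)(F)F)=[O:9])[O:7][C:4](=O)c1ccccc1F>>C[C:2](/[CH:6]=[C:5](/C(F)(F)F)[O:9][C:4](=O)c1ccccc1F)=[O:7]`

Each of the two reactions drawn here, read from left to right, is a 1,5-shift of an acyl group between the two oxygens of an enol ester of a 1,3-dicarbonyl compound.

Both the 4-chlorophenyl member and the 2-fluorophenyl member share the same chain. C2 carries a methyl group and is double-bonded to C6, C6 bears one hydrogen and is bonded to C5, and C5 carries a trifluoromethyl group and the carbonyl oxygen O9. O7 links C2 to the acyl carbon C4, which holds its own carbonyl oxygen and a benzene ring. Each reactant is an enol ester whose enol oxygen, O7, bears the acyl group. In each reaction O9-C4 forms and O7-C4 breaks, and the acyl group passes from O7 to O9. Within the chain, C2-O7 rises to a double bond, C6-C2 drops to a single bond, C5-C6 rises to a double bond and O9-C5 drops to a single bond. No atom enters or leaves, and each product is an isomer of its reactant. The one group that differs is the aryl group on C4, the reacting carbon bonded to O7 in the reactant and to O9 in the product. In the 4-chlorophenyl member the ring carries chlorine on the carbon opposite the one bonded to C4. In the 2-fluorophenyl member it carries fluorine on a carbon next to the one bonded to C4. Each product is again an enol ester: O9 links C5 to the acyl group, C5 keeps its trifluoromethyl group, and C2 is now a ketone carbon with O7 as its carbonyl oxygen.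

The two barriers have the same kind of zero: the reactant at its lowest located minimum; two barriers that lie 1.0 kcal/mol or less apart count as too close to call; the level and the medium stay the same throughout: B3LYP-D3(BJ)/def2-SVP, in the gas phase; one set of geometries, from B3LYP-D3(BJ)/def2-SVP, serves both kinds of energy, and the harmonic frequencies come from there too; the free energies are for 298.15 K, each molecule taken as an ideal gas at 1 atm. The 4-chlorophenyl member's barrier stands at 16.0 kcal/mol and the 2-fluorophenyl member's at 13.8 kcal/mol in electronic energy; the gap is 2.2 kcal/mol, and the lower barrier is the 2-fluorophenyl member's. The 4-chlorophenyl member comes to a barrier of 16.1 kcal/mol in free energy, the 2-fluorophenyl member to one of 14.0 kcal/mol; between the two lies a gap of 2.1 kcal/mol, the 2-fluorophenyl member being the lower. The barriers move by +0.1 kcal/mol for the 4-chlorophenyl member and by +0.2 kcal/mol for the 2-fluorophenyl member between electronic energy and free energy; the 2-fluorophenyl member's barrier less the 4-chlorophenyl member's makes a gap of -2.2 kcal/mol before the change and of -2.1 kcal/mol after, a move of 0.1 kcal/mol. For the 311 pairs counted in this class, which 235 reactions make up, the same change of the kind of energy moves a barrier by 0.6 kcal/mol in the median and a pair's gap by 0.4 kcal/mol, sizes without sign; eight of ten gaps move by 0.7 kcal/mol or less; of the 175 pairs whose gap is called in electronic energy, the order in free energy is the same in 148, the reverse in none and too close to call in 27; the count takes in this pair too. Should a further pair of this class come up, the gap in electronic energy carries over to free energy as it is, within 0.7 kcal/mol in eight cases of ten; a single barrier moves further, though by less than twice as much: 0.6 kcal/mol in the median against 0.4 kcal/mol; these numbers are on the change of the kind of energy alone, not on how true the harmonic treatment is. For this pair the gap's move is 0.1 kcal/mol: within the 0.7 kcal/mol that covers eight cases of ten; the pair's order holds: the 2-fluorophenyl member has the lower barrier in electronic energy and in free energy.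

How often such an estimate holds was counted on some computed cases of the class; for further cases it may hold less often.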